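Question: in the step `[H]/N=C(/C)[N@+:4](N)(/[C:8](C)=N/[H])[CH2-:7]>>[H]/N=C(/C)[N:4](N)[CH2:7]/[C:8](C)=N/[H]`, which bonds change, what does the saddle point look like, and how high is the barrier?

The answer begins with the drawn structures. The reactant `[H]/N=C(/C)[N@+:4](N)(/[C:8](C)=N/[H])[CH2-:7]` has a nitrogen, N4, that bears a formal positive charge and four substituents: an amino group, a methylene carbon C7 with a formal negative charge, and two carbons that each carry a methyl group and a double bond to an imine nitrogen. One of these two carbons is C8. In the product `[H]/N=C(/C)[N:4](N)[CH2:7]/[C:8](C)=N/[H]` N4 is neutral and keeps three substituents, and C7 is an ordinary methylene group that sits between N4 and C8. Two bonds change between the pictures. N4-C8 breaks. C7-C8 forms. C7 is bonded to N4 on both sides, so the reacting atoms N4, C7 and C8 make a ring of three atoms at the transition state. The amino group and the other imine-bearing carbon stay on N4 throughout.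

What would one expect from these structures alone? The forecaster reasoned that the negative charge on C7 is supported only by the neighbouring cationic nitrogen, so that the carbanion should act as a strong nucleophile toward C8. It reasoned that the carbon-nitrogen double bond on C8 could take up electron density in the triangle. The forecaster judged the breaking bond at a quaternary nitrogen to be weak, and it therefore expected a barrier of middling height. For the geometry, the forecaster pictured N4-C8 as stretched beyond an ordinary single bond, while the new contact would still be long. The forecaster argued that the migrating carbon must swing round while the new bond is only beginning, so it expected the breaking bond to be further along than the forming one.

Now the saddle point itself. The calculation gives lengths of 1.50 Å for N4-C8 and 2.31 Å for C7-C8 at the transition state. On the breaking bond: the forecast of 1.85 Å for N4-C8 is 0.35 Å longer than the calculated value. On the forming bond: the forecast of 2.10 Å for C7-C8 is 0.21 Å shorter than the calculated value.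

Lengths alone do not say how far a bond has changed, and for that a definition is needed: by bond order is meant the Wiberg bond order in the IAO basis, by charge the IAO charge, at B3LYP-D3(BJ)/def2-SVP on the data set's geometries. The calculation gives N4-C8 with a bond order of 0.87 at the transition state and C7-C8 with a bond order of 0.17. On how far each has come: N4-C8 stands at 4% of its change in bond order, and C7-C8 stands at -11% of its change in bond order. On the two changing bonds: the blind forecast that N4-C8 would be further along than C7-C8 at the transition state has the numbers leaning in its favour: they put N4-C8 ahead, though not by enough on every measure for a firm call. As for the place of the saddle point between the two sides, the transition state is early. Where does the charge sit in the triangle? The calculation gives C7 with a charge of -0.61 e at the transition state, C8 with a charge of 0.23 e and N4 with a charge of 0.12 e.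

The last question is one of energy, and a convention comes with it: unless something else is named, an energy here is an electronic energy at B3LYP-D3/TZVP in the gas phase, and a barrier is counted from the reactant as the data set optimised it on its own. The saddle point and the energies, at B3LYP-D3/TZVP, come from the RGD1 data set, which assigned the saddle point to this reaction with a trained classifier and reports no path followed from it at a DFT level; ours, on the data set's geometries, are the bond orders and charges, at B3LYP-D3(BJ)/def2-SVP. The data set lists this step in the opposite direction: the side told here as the reactant is the one that it lists as the product, and the barrier told here is counted from the data set's own energies of the saddle point and of that side. For the climb from the reactant the calculation gives a 10.4 kcal/mol barrier in electronic energy at B3LYP-D3/TZVP in the gas phase (above the reactant as the data set optimised it on its own). On the barrier: the blind forecast of 22.0 kcal/mol for the barrier in electronic energy at B3LYP-D3/TZVP in the gas phase (above the reactant as the data set optimised it on its own) lies 11.6 kcal/mol over the calculated value. Comparing the two sides, the calculation gives a reaction energy of -66.1 kcal/mol in electronic energy at B3LYP-D3/TZVP in the gas phase (between the molecules of the two sides, each as the data set optimised it on its own). For the way back the calculation gives a reverse barrier in electronic energy at B3LYP-D3/TZVP in the gas phase (above the product as the data set optimised it on its own) that comes to 76.5 kcal/mol.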